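I start with what sits on the reacting atoms in `[CH2:6]=[N+:7]=[N-:4].C/[CH:2]=[N:5]/c1ccc([N+](=O)[O-])cc1>>C[C@H:2]1[CH2:6][N:7]=[N:4][N:5]1c1ccc([N+](=O)[O-])cc1`. C2 carries a methyl group and a hydrogen. N5 carries a benzene ring with a nitro group at the para position. C6 is a bare methylene end, bonded to N7. N4 is the terminal nitrogen, also bonded to N7. N7 holds the formal positive charge and N4 the formal negative one. C2 and N5 share a double bond.

The step drawn here, read from left to right, is a 1,3-dipolar cycloaddition of a diazo compound to an imine.

Two new bonds form: C6-C2 and N4-N5. C6-N7 drops to a single bond. C2-N5 drops to a single bond. The product is a five-membered ring of C2, C6, N7, N4 and N5.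

That gives me one saddle point. How high is its barrier? Which number do I mean by that? What does the kind of energy do to it? What does the method do? What does the medium do? I commit to one convention first. Energies are given in electronic energy at ωB97M-V/def2-TZVP//B3LYP-D3(BJ)/def2-SVP in the gas phase, unless something else is named, and a barrier is counted from the separated molecules. The calculation gives a 16.1 kcal/mol barrier in electronic energy above the separated molecules at ωB97M-V/def2-TZVP//B3LYP-D3(BJ)/def2-SVP in the gas phase.

Now I walk through the kinds of energy. With zero-point energy included, the step has an 18.3 kcal/mol barrier in electronic energy with zero-point energy above the separated molecules at ωB97M-V/def2-TZVP//B3LYP-D3(BJ)/def2-SVP in the gas phase. I take enthalpy next and write down a 17.3 kcal/mol barrier in enthalpy above the separated molecules at ωB97M-V/def2-TZVP//B3LYP-D3(BJ)/def2-SVP in the gas phase. Free energy comes next, and here I find a 29.7 kcal/mol barrier in free energy (harmonic, 1 atm) above the separated molecules at ωB97M-V/def2-TZVP//B3LYP-D3(BJ)/def2-SVP in the gas phase. The low modes after Grimme are the next change, and they leave me with a 30.4 kcal/mol barrier in free energy (low modes after Grimme, 1 atm) above the separated molecules at ωB97M-V/def2-TZVP//B3LYP-D3(BJ)/def2-SVP in the gas phase.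

One more choice remains. For a dissolved species, the standard state of a free energy is the reference concentration at which that species is taken to stand. On the molar standard state, the harmonic treatment gives me a 27.8 kcal/mol barrier in free energy (harmonic, 1 M) above the separated molecules at ωB97M-V/def2-TZVP//B3LYP-D3(BJ)/def2-SVP in the gas phase. With the low modes after Grimme, I arrive at a 28.5 kcal/mol barrier in free energy (low modes after Grimme, 1 M) above the separated molecules at ωB97M-V/def2-TZVP//B3LYP-D3(BJ)/def2-SVP in the gas phase.

Now I hold the geometries fixed and change the method. Keeping the structures of the saddle point and of the minima on both sides as B3LYP-D3(BJ)/def2-SVP gave them, the barrier in electronic energy above the separated molecules in the gas phase is 12.2 kcal/mol at B3LYP-D3(BJ)/def2-SVP, 14.7 kcal/mol at B3LYP-D3(BJ)/def2-TZVP, 12.9 kcal/mol at M06-2X/6-31G(d), 15.3 kcal/mol at ωB97X-D/6-311+G(d,p) and 16.1 kcal/mol at ωB97M-V/def2-TZVP. Set against the geometry's own level, in electronic energy in the gas phase, the change from B3LYP-D3(BJ)/def2-SVP to B3LYP-D3(BJ)/def2-TZVP//B3LYP-D3(BJ)/def2-SVP raises the barrier, counted from the separated molecules, by 2.5 kcal/mol. Next on my list, in electronic energy in the gas phase, the change from B3LYP-D3(BJ)/def2-SVP to M06-2X/6-31G(d)//B3LYP-D3(BJ)/def2-SVP moves the barrier, counted from the separated molecules, by 0.7 kcal/mol, which counts as about the same. Last of the three, in electronic energy in the gas phase, the change from B3LYP-D3(BJ)/def2-SVP to ωB97X-D/6-311+G(d,p)//B3LYP-D3(BJ)/def2-SVP raises the barrier, counted from the separated molecules, by 3.1 kcal/mol.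

I turn to a surrounding solvent. Going from the gas phase to a conductor-like polarizable continuum model of toluene at B3LYP-D3(BJ)/def2-SVP, in electronic energy, lowers the barrier, counted from the separated molecules, by 1.1 kcal/mol. Alongside it, going from the gas phase to the SMD (solvation model based on density) continuum model of toluene at B3LYP-D3(BJ)/def2-SVP, in electronic energy, lowers the barrier, counted from the separated molecules, by 1.6 kcal/mol. Then I change the solvent, and going from the gas phase to a conductor-like polarizable continuum model of acetonitrile at B3LYP-D3(BJ)/def2-SVP, in electronic energy, lowers the barrier, counted from the separated molecules, by 2.3 kcal/mol. Alongside that, going from the gas phase to the SMD (solvation model based on density) continuum model of acetonitrile at B3LYP-D3(BJ)/def2-SVP, in electronic energy, lowers the barrier, counted from the separated molecules, by 3.3 kcal/mol.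

Where does the step lead? The path ends with a reaction energy in electronic energy between the minima at the two ends of the path at B3LYP-D3(BJ)/def2-SVP in the gas phase that comes to -21.8 kcal/mol. The step closes with a reaction energy in electronic energy between the minima at the two ends of the path at ωB97M-V/def2-TZVP//B3LYP-D3(BJ)/def2-SVP in the gas phase that comes to -24.1 kcal/mol.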